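Let us start at the reactant end of the path, with everything still as drawn: `C#[C:8]/[C:7](=[CH:2]/O)[NH2:3]`. The ethynyl group hangs on C7 through its inner carbon C8. C7 also carries the amino nitrogen N3 and is drawn with a double bond to C2, and C2 bears one hydrogen and the hydroxyl group. Now we write the product beside it: `C#[C:8][CH:2](O)[C-:7]=[NH2+:3]`. The ethynyl group has moved over to the neighbouring carbon. C8 now sits on C2, and C7 is left with two neighbours only, C2 and N3, and is drawn with a negative formal charge next to a positively charged nitrogen.

So the bookkeeping on the board is short. C2-C8 forms. C7-C8 breaks. C7-C2 drops to a single bond, and C7-N3 rises to a double bond. The three carbons C2, C7 and C8 are the reacting atoms, and they make a ring of three atoms at the transition state, with C8 passing across the C7-C2 edge.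

What do we want to know? How high is the climb for such a shift? Where on the way does the top lie? And does C8 let go of C7 while it takes hold of C2, or does one of these two events run before the other?

Two conventions for the board. For the words we use on bonds, by bond order is meant the Wiberg bond order in the IAO basis, by charge the IAO charge. For the energies, the level is B3LYP-D3(BJ)/def2-SVP in the gas phase and the energies are given in electronic energy, unless something else is named; a barrier is counted from the minimum at the reactant end of the path.

We walk along the path and stop in the middle of it, looking at the triangle and at the two bonds that C8 holds to its partners: 50% into the stretch of the path in which the bonds change, the electronic energy at B3LYP-D3(BJ)/def2-SVP in the gas phase stands at 61.5 kcal/mol above the minimum at the reactant end of the path; C2-C8 is 1.65 Å long (bond order 0.63), C7-C8 is 1.59 Å long (0.76).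

Where is the top relative to this stop? The calculation places it close by: the transition state lies at 54% of the stretch of the path in which the bonds change. For the height of the climb the calculation gives a barrier of 61.8 kcal/mol in electronic energy above the minimum at the reactant end of the path at B3LYP-D3(BJ)/def2-SVP in the gas phase. Beside it, on the same geometries, stands a barrier of 63.4 kcal/mol in electronic energy above the minimum at the reactant end of the path at ωB97M-V/def2-TZVP//B3LYP-D3(BJ)/def2-SVP in the gas phase.

Next we go on to the product end of the stretch and look at the same two distances from C8 again, and at what energy remains there: 99% into the stretch of the path in which the bonds change, the electronic energy at B3LYP-D3(BJ)/def2-SVP in the gas phase stands at 44.5 kcal/mol above the minimum at the reactant end of the path; C2-C8 is 1.48 Å long (bond order 0.99), C7-C8 is 2.14 Å long (0.09).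

That leaves the question of sequence for the two bonds at C8, and here the calculation finds that along the path C7-C8 lags behind C2-C8.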